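Read off the drawing, the groups at the reacting atoms are an allyl chain on boron and a thiophene ring on a formyl carbon: `C1CO[B:8]([CH2:5][CH:3]=[CH2:6])O1.c1csc([CH:9]=[O:2])c1>>c1csc([C@H:9]([CH2:6][CH:3]=[CH2:5])[O:2][B:8]2OCCO2)c1`. As drawn, from left to right, this step is an allylboration of an aldehyde.

What is the boron partner? In `[CH2:6]=[CH:3][CH2:5][B:8]1OCCO1`, B8 is a member of a five-membered ring, bound there to two oxygens that a two-carbon bridge links to each other. Its third bond goes to the methylene carbon C5. C5 is bound to C3, and C3 carries a double bond to the terminal methylene carbon C6.

What is the other partner? In `[O:2]=[CH:9]c1cccs1`, C9 bears one hydrogen and a double bond to O2. Its remaining bond goes to the ring carbon next to sulfur in the five-membered thiophene ring.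

What stands on the product side? A single molecule, `[CH2:5]=[CH:3][CH2:6][C@H:9]([O:2][B:8]1OCCO1)c1cccs1`. C9 is a stereocentre here, drawn as one configuration, with four different partners: hydrogen, the thiophene ring, O2 and C6. O2 bridges C9 and B8, and B8 is bound to three oxygens. The chain on C9 runs through C6 and C3 to the terminal methylene carbon C5.

Which bonds are new on the product side, and which are gone? C6-C9 forms, and the carbon that joins C9 is the alkene end of the chain, C6, and not C5. B8-O2 forms as well. C5-B8 breaks. C3-C5 rises to a double bond, C6-C3 drops to a single bond, and O2-C9 drops to a single bond.

The geometries come from B3LYP-D3(BJ)/def2-SVP and stay the same at both levels; each reaction energy is taken between the separate, relaxed molecules of the two sides; the energies are electronic, in the gas phase. This step's reaction energy reads -39.8 kcal/mol at M06-2X/def2-TZVP and -37.3 kcal/mol at ωB97M-V/def2-TZVP; that is a shift of +2.5 kcal/mol. Within the class, over 98 counted steps, the shift has a median of +2.6 kcal/mol, eight of ten from +2.1 kcal/mol to +3.1 kcal/mol; among those counted, this step lies inside that span. With a further step of this class in hand, the reaction energy at ωB97M-V/def2-TZVP is estimated as the one at M06-2X/def2-TZVP plus 2.6 kcal/mol, give or take 0.5 kcal/mol (how far the span above reaches from its median); what the margin covers is the shift's spread among the counted steps, not the error of either level. This step by the rule: -39.8 kcal/mol plus 2.6 kcal/mol comes to -37.2 kcal/mol, where ωB97M-V/def2-TZVP gives -37.3 kcal/mol; the difference, 0.1 kcal/mol, is inside the margin.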